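`C[Si](C)(C)[N:8]=[N+:6]=[N-:5].[CH:2]#[CH:1]`

Two bonds have to be made: N8-C2 forms between the silicon-bearing nitrogen of the azide and one carbon of ethyne, and N5-C1 forms between the terminal nitrogen of the azide and the other carbon. No bond has to be broken outright. N8-N6, N6-N5 and C2-C1 all remain, each as a link of the new ring, and what changes at them is their order. The whole reaction, with its reacting atoms labelled, is `C[Si](C)(C)[N:8]=[N+:6]=[N-:5].[CH:2]#[CH:1]>>C[Si](C)(C)[n:8]1[n:6][n:5][cH:1][cH:2]1`.

The first reactant is trimethylsilyl azide, `C[Si](C)(C)N=[N+]=[N-]`, labelled `C[Si](C)(C)[N:8]=[N+:6]=[N-:5]`. Its chain of three nitrogens runs N8, N6, N5. As drawn, N8 carries the trimethylsilyl group through a silicon-nitrogen bond, N6 carries a formal positive charge and N5 a formal negative charge. The silicon bears three methyl groups, and it is the one substituent on the chain. It stands directly on a reacting atom, N8, whereas N6 and N5 carry no substituent at all.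

The second reactant is ethyne, `C#C`, labelled `[CH:2]#[CH:1]`. Its two carbons, C1 and C2, are joined by a triple bond, and each carries one hydrogen and nothing else.

The product is `C[Si](C)(C)n1ccnn1`, labelled `C[Si](C)(C)[n:8]1[n:6][n:5][cH:1][cH:2]1`, a neutral triazole whose ring of five atoms runs N8, N6, N5, C1, C2 and closes back on N8. The trimethylsilyl group stays on N8, which is now a ring nitrogen bonded to N6 and C2. N6 and N5 are the two adjacent ring nitrogens that bear no group. The two hydrogens of ethyne stay on C1 and C2, which form the carbon edge of the ring, with C2 next to the silylated nitrogen.

This reaction's class has a card, which rests on 56 reactions of our own computing; each is, as drawn, a 1,3-dipolar cycloaddition of an azide to an alkyne, and has a path that joins its two ends; all of them pair an azide with an internal alkyne or ethyne. A barrier counts from the separated molecules; all energies are electronic, at ωB97M-V/def2-TZVP//B3LYP-D3(BJ)/def2-SVP in the gas phase. Eight of ten barriers of the card lie between 15.1 kcal/mol and 21.6 kcal/mol; the median is 20.0 kcal/mol. How far such an estimate carries, the members show: left out in turn and given the median of the others, they are missed by 2.0 kcal/mol on the mean; for 75% of them the estimate lies within two kcal/mol. The card's estimate for this reaction, made without it, comes to 19.9 kcal/mol. The calculation gives a barrier of 21.3 kcal/mol. That lies inside the span of the card's middle eight tenths. The estimate missed by 1.4 kcal/mol, too low; that is smaller than the card's mean error of 2.0 kcal/mol. At the saddle point, N8-C2 measures 2.15 Å to 2.30 Å in eight of ten of the card's reactions, 2.23 Å by the card's estimate and 2.15 Å in the calculation; N5-C1 measures 2.12 Å to 2.25 Å in eight of ten of the card's reactions, 2.16 Å by the card's estimate and 2.16 Å in the calculation. Judged by how far the bond changes have come, the transition state is early.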